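Start with the drawing: `CO[C:3]1=[CH:4][C@H:2](N(C)C(C)=O)[C:6]1=O>>CO[C:3](/[CH:4]=[CH:2]/N(C)C(C)=O)=[C:6]=O`. What sits on the atoms that react? C3 carries a methoxy group and C4 a single hydrogen. C2 carries a hydrogen and an amide nitrogen, which bears a methyl and an acetyl group, and C6 carries the carbonyl oxygen. C3, C4, C2 and C6 make up a four-membered ring, with the carbonyl carbon between the methoxy carbon and the amide carbon.

The step drawn here, read from left to right, is an electrocyclic ring opening of a cyclobutenone to a vinylketene. Set the two sides against each other. C6-C2 breaks, C6-C3 rises to a double bond, C4-C2 rises to a double bond, and C3-C4 drops to a single bond.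

What has to be known before any of this can be trusted? How high is the barrier, where does the right-hand side lie against the left, and how far do these numbers differ from level to level? The saddle point and the minima on both sides were optimised at B3LYP-D3(BJ)/def2-SVP, and every other level here is a single point on those geometries. The level is B3LYP-D3(BJ)/def2-SVP in the gas phase and the energies are given in electronic energy, unless something else is named; a barrier is counted from the reactant at its lowest located minimum.

The step has to pass a barrier in electronic energy above the reactant at its lowest located minimum at B3LYP-D3(BJ)/def2-SVP in the gas phase that comes to 23.0 kcal/mol. What comes out on the same geometries with another basis set? A single point brings a barrier in electronic energy above the reactant at its lowest located minimum at B3LYP-D3(BJ)/def2-TZVP//B3LYP-D3(BJ)/def2-SVP in the gas phase that comes to 21.3 kcal/mol. And with another method? Next in line is a barrier in electronic energy above the reactant at its lowest located minimum at PBE0-D3(BJ)/def2-SVP//B3LYP-D3(BJ)/def2-SVP in the gas phase that comes to 26.5 kcal/mol. Its partner with the second basis set returns a barrier in electronic energy above the reactant at its lowest located minimum at PBE0-D3(BJ)/def2-TZVP//B3LYP-D3(BJ)/def2-SVP in the gas phase that comes to 24.9 kcal/mol. Two levels remain to be asked. One of them brings a barrier in electronic energy above the reactant at its lowest located minimum at M06-2X/6-31G(d)//B3LYP-D3(BJ)/def2-SVP in the gas phase that comes to 28.2 kcal/mol. The other returns a barrier in electronic energy above the reactant at its lowest located minimum at ωB97X-D/6-311+G(d,p)//B3LYP-D3(BJ)/def2-SVP in the gas phase that comes to 28.5 kcal/mol.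

Now the two sides of the drawing, in the same sequence of levels. The sequence opens with a 5.0 kcal/mol reaction energy in electronic energy between the separate, relaxed molecules of the two sides at B3LYP-D3(BJ)/def2-SVP in the gas phase and a 3.0 kcal/mol reaction energy in electronic energy between the separate, relaxed molecules of the two sides at B3LYP-D3(BJ)/def2-TZVP//B3LYP-D3(BJ)/def2-SVP in the gas phase. Next stand a 10.1 kcal/mol reaction energy in electronic energy between the separate, relaxed molecules of the two sides at PBE0-D3(BJ)/def2-SVP//B3LYP-D3(BJ)/def2-SVP in the gas phase and an 8.4 kcal/mol reaction energy in electronic energy between the separate, relaxed molecules of the two sides at PBE0-D3(BJ)/def2-TZVP//B3LYP-D3(BJ)/def2-SVP in the gas phase. The remaining two are an 8.6 kcal/mol reaction energy in electronic energy between the separate, relaxed molecules of the two sides at M06-2X/6-31G(d)//B3LYP-D3(BJ)/def2-SVP in the gas phase and a 10.2 kcal/mol reaction energy in electronic energy between the separate, relaxed molecules of the two sides at ωB97X-D/6-311+G(d,p)//B3LYP-D3(BJ)/def2-SVP in the gas phase.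

How far does each single point stand from the level of the geometry? Take the barriers once again, in the same order. Going from B3LYP-D3(BJ)/def2-SVP to B3LYP-D3(BJ)/def2-TZVP//B3LYP-D3(BJ)/def2-SVP, in electronic energy in the gas phase, lowers the barrier, counted from the reactant at its lowest located minimum, by 1.8 kcal/mol. Next, going from B3LYP-D3(BJ)/def2-SVP to PBE0-D3(BJ)/def2-SVP//B3LYP-D3(BJ)/def2-SVP, in electronic energy in the gas phase, raises the barrier, counted from the reactant at its lowest located minimum, by 3.4 kcal/mol. Then, going from B3LYP-D3(BJ)/def2-SVP to PBE0-D3(BJ)/def2-TZVP//B3LYP-D3(BJ)/def2-SVP, in electronic energy in the gas phase, raises the barrier, counted from the reactant at its lowest located minimum, by 1.9 kcal/mol. For the fourth level, going from B3LYP-D3(BJ)/def2-SVP to M06-2X/6-31G(d)//B3LYP-D3(BJ)/def2-SVP, in electronic energy in the gas phase, raises the barrier, counted from the reactant at its lowest located minimum, by 5.1 kcal/mol. For the fifth, going from B3LYP-D3(BJ)/def2-SVP to ωB97X-D/6-311+G(d,p)//B3LYP-D3(BJ)/def2-SVP, in electronic energy in the gas phase, raises the barrier, counted from the reactant at its lowest located minimum, by 5.4 kcal/mol.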